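Look at what sits around the reacting atoms in `C[C:8](CO)=[CH2:5].Fc1c(F)c(F)c([C:6](=[O:2])[O:4][OH:7])c(F)c1F>>C[C@:8]1(CO)[CH2:5][O:7]1.Fc1c(F)c(F)c([C:6]([OH:2])=[O:4])c(F)c1F`. C8 carries a methyl group and a hydroxymethyl group, and C5 is a methylene end. O7 carries H7 and is bound to O4, which sits on the carbonyl carbon C6, and the ring on C6 bears five fluorine atoms. Which bonds change? C5-O7, C8-O7 and H7-O2 form, while O7-H7 and O7-O4 break. C5-C8 drops to a single bond, C6-O2 drops to a single bond, and O4-C6 rises to a double bond.

As drawn, from left to right, this step is an epoxidation of an alkene by a peracid (the Prilezhaev reaction).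

What would you expect from these structures alone? The forecaster reasoned that the alkyl groups on C8 would make the alkene a better nucleophile toward O7. It reasoned that the fluorinated ring would make O7 more electrophilic. The forecaster thought that the hydroxyl hydrogen could also reach the peracid oxygens and pull the saddle point down. The forecaster concluded that the barrier from the separated molecules should lie below that of a simple alkene with a plain peracid. The forecaster reasoned that a carbon-carbon pi bond and a weak oxygen-oxygen bond would be traded for two new carbon-oxygen bonds, and it expected the step to run downhill despite the new three-membered ring.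

Now the calculation: unless something else is named, an energy here is an electronic energy at ωB97M-V/def2-TZVP on geometries from B3LYP-D3(BJ)/def2-SVP in the gas phase, and a barrier is counted from the separated molecules. How high is the saddle point? You find a barrier of 16.0 kcal/mol in electronic energy above the separated molecules at ωB97M-V/def2-TZVP//B3LYP-D3(BJ)/def2-SVP in the gas phase. As for that barrier, the blind forecast of 11.0 kcal/mol for the barrier in electronic energy above the separated molecules at ωB97M-V/def2-TZVP//B3LYP-D3(BJ)/def2-SVP in the gas phase lies 5.0 kcal/mol under the calculated value.

What happens when you leave the bare electronic energy? Next comes a barrier of 16.0 kcal/mol in electronic energy with zero-point energy above the separated molecules at ωB97M-V/def2-TZVP//B3LYP-D3(BJ)/def2-SVP in the gas phase. And what is the enthalpy of activation? It is the heat taken up at constant pressure in going from the reactants to the transition state. Here you have a barrier of 16.0 kcal/mol in enthalpy above the separated molecules at ωB97M-V/def2-TZVP//B3LYP-D3(BJ)/def2-SVP in the gas phase. The free energy brings a barrier of 27.2 kcal/mol in free energy (harmonic, 1 atm) above the separated molecules at ωB97M-V/def2-TZVP//B3LYP-D3(BJ)/def2-SVP in the gas phase. Treat the low modes differently and you arrive at a barrier of 29.1 kcal/mol in free energy (low modes after Grimme, 1 atm) above the separated molecules at ωB97M-V/def2-TZVP//B3LYP-D3(BJ)/def2-SVP in the gas phase. Change the standard state and you have a barrier of 25.3 kcal/mol in free energy (harmonic, 1 M) above the separated molecules at ωB97M-V/def2-TZVP//B3LYP-D3(BJ)/def2-SVP in the gas phase, and also a barrier of 27.2 kcal/mol in free energy (low modes after Grimme, 1 M) above the separated molecules at ωB97M-V/def2-TZVP//B3LYP-D3(BJ)/def2-SVP in the gas phase.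

From where do you count? A second count puts the saddle point at a barrier of 23.1 kcal/mol in electronic energy above the complex of the two partners at ωB97M-V/def2-TZVP//B3LYP-D3(BJ)/def2-SVP in the gas phase. The same complex gives a barrier of 22.1 kcal/mol in electronic energy with zero-point energy above the complex of the two partners at ωB97M-V/def2-TZVP//B3LYP-D3(BJ)/def2-SVP in the gas phase, and a barrier of 21.8 kcal/mol in enthalpy above the complex of the two partners at ωB97M-V/def2-TZVP//B3LYP-D3(BJ)/def2-SVP in the gas phase. Its free-energy counts are a barrier of 22.6 kcal/mol in free energy (harmonic, 1 atm) above the complex of the two partners at ωB97M-V/def2-TZVP//B3LYP-D3(BJ)/def2-SVP in the gas phase and a barrier of 22.5 kcal/mol in free energy (low modes after Grimme, 1 atm) above the complex of the two partners at ωB97M-V/def2-TZVP//B3LYP-D3(BJ)/def2-SVP in the gas phase. With the other standard state you read a barrier of 22.6 kcal/mol in free energy (harmonic, 1 M) above the complex of the two partners at ωB97M-V/def2-TZVP//B3LYP-D3(BJ)/def2-SVP in the gas phase and a barrier of 22.5 kcal/mol in free energy (low modes after Grimme, 1 M) above the complex of the two partners at ωB97M-V/def2-TZVP//B3LYP-D3(BJ)/def2-SVP in the gas phase.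

Where does the step lead? The path ends with a reaction energy of -61.7 kcal/mol in electronic energy between the minima at the two ends of the path at ωB97M-V/def2-TZVP//B3LYP-D3(BJ)/def2-SVP in the gas phase. The geometry method gives a reaction energy of -62.2 kcal/mol in electronic energy between the minima at the two ends of the path at B3LYP-D3(BJ)/def2-SVP in the gas phase. The molecules show a reaction energy of -54.8 kcal/mol in electronic energy between the separate, relaxed molecules of the two sides at ωB97M-V/def2-TZVP//B3LYP-D3(BJ)/def2-SVP in the gas phase. On that last quantity, the blind forecast of -50.0 kcal/mol for the reaction energy in electronic energy between the separate, relaxed molecules of the two sides at ωB97M-V/def2-TZVP//B3LYP-D3(BJ)/def2-SVP in the gas phase lies 4.8 kcal/mol over the calculated value.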